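Start with what sits on the paper. One partner, `C1CC[S:6]C1`, is a five-membered ring with a sulfur in it. The other, `[Cl:9][CH:8]1CCC1`, is a four-membered carbon ring carrying a chlorine. The sulfur is S6, and it has a methylene group on each side. The chlorine is Cl9, and it sits on C8, which has one hydrogen of its own and a ring methylene group on each side. As drawn, the step is `C1CC[S:6]C1.C1C[CH:8]([Cl:9])C1>>C1CC[S+:6]([CH:8]2CCC2)C1.[Cl-:9]`. S6-C8 forms and C8-Cl9 breaks. Both partners are neutral on the left. On the right S6 carries a positive charge and is bonded to three carbons, and Cl9 stands alone as chloride. As drawn, from left to right, this step is a bimolecular alkylation of a sulfide by an alkyl halide to a sulfonium salt.

The forecaster pictured sulfur attacking C8 from the side opposite the chlorine. It reasoned that the two bonds would change together through one saddle. It judged that the transition state would sit close to the midpoint of the path. The forecaster thought that a secondary carbon would be harder to reach from behind. It reasoned that flattening C8 would cost extra energy in a four-membered ring. It expected sulfur to be a good nucleophile that would offset part of this cost. Overall it expected a barrier above that of a simple open-chain secondary chloride.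

Now for the computed path. Unless something else is named, an energy here is an electronic energy at B3LYP-D3(BJ)/ma-def2-SVP (with p functions on hydrogen) in a conductor-like polarizable continuum model of acetonitrile, and a barrier is counted from the complex of the two partners; the geometries were optimised in that medium too. The bond orders are of Wiberg's kind, in the IAO basis and the charges are IAO charges.

Follow S6, C8 and Cl9 in the calculation: 24% into the stretch of the path in which the bonds change, the electronic energy at B3LYP-D3(BJ)/ma-def2-SVP (with p functions on hydrogen) in a conductor-like polarizable continuum model of acetonitrile stands at 15.6 kcal/mol above the complex of the two partners; S6-C8 is 2.90 Å long (bond order 0.09), C8-Cl9 is 2.26 Å long (0.64).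

Where does the transition state lie? The transition state comes at 47% of the stretch of the path in which the bonds change. The blind forecast that the transition state would be central holds: the two forming and breaking bonds have made 47% of their change in bond order at the transition state, on average: by that measure (under 40% early, over 60% late) it is central; where it lies on the way, in per cent of the stretch, is another measure. As for the shape of the path, the blind forecast that the path would run in one stage holds: the path has a single stage. On the sequence of the bond changes, the forecast that the two bonds would change together along the path has the numbers leaning against it: the bond orders put the breaking of C8-Cl9 ahead of the forming of S6-C8, though the lead is not large enough on every measure for a firm call.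

How high is the climb? The calculation gives a barrier in electronic energy above the complex of the two partners at ωB97M-V/def2-TZVP//B3LYP-D3(BJ)/ma-def2-SVP (with p functions on hydrogen) in a conductor-like polarizable continuum model of acetonitrile that comes to 28.3 kcal/mol. The path itself has a barrier in electronic energy above the complex of the two partners at B3LYP-D3(BJ)/ma-def2-SVP (with p functions on hydrogen) in a conductor-like polarizable continuum model of acetonitrile that comes to 20.0 kcal/mol. The blind forecast of 26.0 kcal/mol for the barrier in electronic energy above the complex of the two partners at B3LYP-D3(BJ)/ma-def2-SVP (with p functions on hydrogen) in a conductor-like polarizable continuum model of acetonitrile was 6.0 kcal/mol too high.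

Beyond the transition state, look again at S6, C8 and Cl9: 96% into the stretch of the path in which the bonds change, the electronic energy at B3LYP-D3(BJ)/ma-def2-SVP (with p functions on hydrogen) in a conductor-like polarizable continuum model of acetonitrile stands at 3.0 kcal/mol above the complex of the two partners; S6-C8 is 2.07 Å long (bond order 0.83), C8-Cl9 is 3.04 Å long (0.03). The point at 96% of that stretch is not the path's end: its energy stands 10.7 kcal/mol above the minimum at the product end of the path. The calculation finds a -7.7 kcal/mol reaction energy in electronic energy between the minima at the two ends of the path at B3LYP-D3(BJ)/ma-def2-SVP (with p functions on hydrogen) in a conductor-like polarizable continuum model of acetonitrile.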